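Here is the problem on the board: `[H]/N=[CH:1]\[C:4](N)=[CH:8]/N>>N=[C:1]=[C:4](N)[CH2:8]N`. We want the barrier above the reactant and the lengths of the two bonds to the migrating hydrogen at the transition state. How high is the one, and how long are the others? The RGD1 data set gives the saddle point and the energies: electronic energies at B3LYP-D3/TZVP in the gas phase, each side as the set optimised it. Ours, on the set's geometries, are the bond orders (Wiberg, IAO basis) and the IAO charges, at B3LYP-D3(BJ)/def2-SVP. The set assigned the saddle point to this reaction with a trained classifier, and it reports no path followed from it at a DFT level.

We read the structures. In the reactant H1 sits on C1, the imine carbon, and C1 is bonded to C4, which bears an amino group and is drawn with a double bond to C8. In the product the former H1 sits on C8, so C1-H1 breaks and C8-H1 forms. The drawing also moves the double bond: C4-C8 drops to a single bond and C4-C1 rises to a double bond. C1 and C8 are both neighbours of C4, so H1 is handed over between the two ends of a three-carbon unit. The reacting atoms C1, H1, C8 and C4 form a ring of four atoms at the transition state.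

What does that ring look like where H1 sits between the two carbons? The optimised saddle point has C8-H1 at 1.53 Å and C1-H1 at 1.38 Å at the transition state. How much bonding does H1 keep to each carbon? We find C8-H1 with a bond order of 0.40 and C1-H1 with a bond order of 0.47. And the carbon skeleton? There the bond orders show C4-C1 with a bond order of 1.48 and C4-C8 with a bond order of 1.13. Where does the saddle point stand between the two sides? On that, on average the two forming and breaking bonds stand at 46% of their change in bond order, and the saddle point is central.

Now, how high is the climb? The calculation gives a barrier above the reactant that comes to 73.8 kcal/mol. What does the product side cost or return? The step comes with a 15.8 kcal/mol reaction energy. For the way back we have a reverse barrier above the product that comes to 58.0 kcal/mol.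

In short: a barrier of 73.8 kcal/mol above the reactant at B3LYP-D3/TZVP; C8-H1 at 1.53 Å and C1-H1 at 1.38 Å at the transition state.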